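Which groups sit on or next to the reacting atoms in `O=[C:9]1[C@@H:4]2[C@H](c3ccncc3)C[C@@H:6]([CH:3]=[CH:8]2)[O:1]1>>O=[C:9]=[O:1].c1cc([C@@H]2C[CH:6]=[CH:3][CH:8]=[CH:4]2)ccn1`? As drawn, from left to right, this step is a retro-Diels-Alder loss of carbon dioxide from the bicyclic adduct of a 2-pyrone and an alkene.

What does the reactant carry at those atoms? C4 and C6 are the two bridgeheads of the bicyclic skeleton, and each bears one hydrogen. Three bridges of two atoms join them. The first is the lactone: C9, the carbonyl carbon, is bonded to C4, and O1, the ring oxygen, is bonded to C6. The second is the double bond between C3 and C8, with C8 bonded to C4 and C3 bonded to C6. The third is saturated: a methine carbon on C4 and a methylene group on C6. That methine carbon bears a pyridine ring, attached through the ring carbon opposite the nitrogen, which places this group next to C4.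

Which bonds are lost? Two bonds break, C4-C9 and C6-O1. They are the two links between the lactone bridge and the bridgeheads, and C9 and O1 depart with the carbonyl oxygen as carbon dioxide.

What is new in the products? In carbon dioxide, O1-C9 rises to a double bond, and C9 now bears two oxygens, each by a double bond. The other product, `[CH:3]1=[CH:6]C[C@@H](c2ccncc2)[CH:4]=[CH:8]1`, is a cyclohexadiene, a single six-membered carbon ring. In it, C4-C8 rises to a double bond, C3-C6 rises to a double bond and C8-C3 drops to a single bond.

B3LYP-D3(BJ)/def2-SVP, gas phase, for energies, geometries and harmonic frequencies alike; in this class one molecule passes through the saddle point, and both barriers count from the reactant at its lowest located minimum. The zero-point energy is the vibrational energy left at absolute zero; the saddle point's share less the starting point's is added to the electronic barrier. With zero-point energy the barrier of this step reads 29.4 kcal/mol, in electronic energy 32.0 kcal/mol: they differ by the correction, -2.6 kcal/mol. 413 steps of the class are counted: their median correction is -2.6 kcal/mol, and four of five run from -2.7 kcal/mol to -2.4 kcal/mol; this step's correction lies inside that range. The rule to carry over: electronic barrier less 2.6 kcal/mol gives the barrier with zero-point energy, within 0.2 kcal/mol for at least four in five counted steps. Here: 32.0 kcal/mol less 2.6 kcal/mol leaves 29.4 kcal/mol, against 29.4 kcal/mol computed: 0.0 kcal/mol apart, inside the margin. This step's electronic barrier is better taken from ωB97M-V/def2-TZVP, which on the same geometries gives 39.2 kcal/mol.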